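`Br[C:4]#[N+:5][O-:1].CC(C)/[CH:3]=[CH:7]/[N+](=O)[O-]`

Student: When somebody quotes the barrier of this cycloaddition, which number do they mean?

Tutor: Look at the ring of atoms in which the bonds change: O1, N5, C4, C7 and C3, five atoms in a loop at the saddle point. O1, N5 and C4 come from `Br[C:4]#[N+:5][O-:1]`, where C4 carries the bromine atom. C3 and C7 are the two alkene carbons of `CC(C)/[CH:3]=[CH:7]/[N+](=O)[O-]`; C3 bears the isopropyl group and C7 the nitro group. C4-C7 forms and O1-C3 forms, and these two new bonds close the ring of `CC(C)[C@@H:3]1[O:1][N:5]=[C:4](Br)[C@H:7]1[N+](=O)[O-]`. In the drawn structures C4-N5 drops to a double bond, and C7-C3 drops to a single bond.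

That is one saddle point. How high does it lie, and above what? A convention has to be fixed before any energy is quoted: the level is ωB97M-V/def2-TZVP//B3LYP-D3(BJ)/def2-SVP in the gas phase and the energies are given in electronic energy, unless something else is named; a barrier is counted from the separated molecules. With that zero the calculation gives a barrier of 9.3 kcal/mol in electronic energy above the separated molecules at ωB97M-V/def2-TZVP//B3LYP-D3(BJ)/def2-SVP in the gas phase.

Now the starting point of the count. The two partners can meet and settle into a complex ahead of the saddle point, and that complex is a zero of its own. For the same saddle point the climb then comes out as a barrier of 15.1 kcal/mol in electronic energy above the complex of the two partners at ωB97M-V/def2-TZVP//B3LYP-D3(BJ)/def2-SVP in the gas phase. How far apart do the two zeros lie at the geometry's own level? There, counted from the complex of the two partners the barrier in electronic energy at B3LYP-D3(BJ)/def2-SVP in the gas phase is 7.7 kcal/mol higher than counted from the separated molecules. The depth of the complex is no sharp number here: in a double-zeta basis close partners borrow each other's basis functions, and that lowers both the complex and the transition state by a few kcal/mol against the separated molecules.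

Next the level of theory. What does each method make of the same geometries? Side by side, the barrier in electronic energy above the separated molecules in the gas phase, always with the saddle point and the minima on both sides as optimised at B3LYP-D3(BJ)/def2-SVP, comes to 4.6 kcal/mol at B3LYP-D3(BJ)/def2-SVP, 7.2 kcal/mol at B3LYP-D3(BJ)/def2-TZVP, 7.9 kcal/mol at M06-2X/6-31G(d), 7.7 kcal/mol at PBE0-D3(BJ)/def2-TZVP and 9.3 kcal/mol at ωB97M-V/def2-TZVP. Each can also be read as a shift against the geometry's own level. For the same functional, set against B3LYP-D3(BJ)/def2-SVP, B3LYP-D3(BJ)/def2-TZVP//B3LYP-D3(BJ)/def2-SVP raises the barrier, counted from the separated molecules, by 2.6 kcal/mol, both in electronic energy in the gas phase. For the next functional, set against B3LYP-D3(BJ)/def2-SVP, M06-2X/6-31G(d)//B3LYP-D3(BJ)/def2-SVP raises the barrier, counted from the separated molecules, by 3.4 kcal/mol, both in electronic energy in the gas phase. And finally, set against B3LYP-D3(BJ)/def2-SVP, PBE0-D3(BJ)/def2-TZVP//B3LYP-D3(BJ)/def2-SVP raises the barrier, counted from the separated molecules, by 3.1 kcal/mol, both in electronic energy in the gas phase.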